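`C/[CH:6]=[CH:7]\[CH:3](O)[NH:4]C`

Two groups share C3 in the reaction drawn as `C/[CH:6]=[CH:7]\[CH:3](O)[NH:4]C>>C[CH:6](/[CH:7]=[CH:3]/O)[NH:4]C`: a hydroxyl group and the methylamino group bound through N4, beside one hydrogen and the bond to C7, while at the other end of the C6-C7 double bond, C6 bears a methyl group and one hydrogen. A carbon-nitrogen bond forms, a carbon-nitrogen bond breaks, a carbon-carbon single bond becomes a double bond and a carbon-carbon double bond becomes a single bond: this pattern the step shares with the other members of its class, steps that start from one molecule, all from two public data sets, all recomputed at one level. The sorting looks at the changing bonds and at which of them share an atom, at nothing beyond in the molecule; the members hold up to 9 non-hydrogen atoms. The reactant is an open chain of four carbons, running from the methyl carbon through C6 and C7 to C3, with C3 saturated and the methyl group and C3 drawn cis across the double bond. N4 bears its own methyl group and one hydrogen, and its single link to the chain runs to C3. In the step, N4 exchanges one carbon partner for another: the C3-N4 bond breaks and the N4-C6 bond forms. The C6-C7 bond drops to a single bond, and the C3-C7 bond rises to a double bond. At the saddle point, N4, C3, C7 and C6 form a ring of four atoms. The product is an isomer of the reactant in which the new double bond joins C7 and C3, with the hydroxyl group on C3 drawn trans to C6 across it, and C6 now bears the methylamino group. B3LYP-D3(BJ)/def2-SVP, gas phase, for energies, geometries and harmonic frequencies alike; in this class one molecule passes through the saddle point, and both barriers count from the minimum at the reactant end of the path. Vibrations keep half a quantum each even at absolute zero: the zero-point energy; its change on the way to the saddle point goes into the barrier. The electronic barrier of this step, 67.2 kcal/mol, becomes 65.4 kcal/mol with zero-point energy: the correction amounts to -1.8 kcal/mol. Among 165 steps of this class the correction runs from -2.9 kcal/mol to -1.1 kcal/mol in four cases of five, with -1.8 kcal/mol as its median; the step told here lies inside that range. On a further step of the class take 1.8 kcal/mol off the electronic barrier and keep a margin of 1.1 kcal/mol: that held in at least four of five counted steps. Here: 67.2 kcal/mol less 1.8 kcal/mol leaves 65.4 kcal/mol, against 65.4 kcal/mol computed: 0.0 kcal/mol apart, inside the margin.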